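In `c1ccc([N+:4](=[CH2:7])[O-:5])cc1` the carbon end C7 is a bare methylene, the oxygen end O5 carries a formal negative charge, and N4 between them carries the phenyl group and a formal positive charge. In `Br[C:8]#[CH:6]` the two carbons of the triple bond differ by one group: C8 bears the bromine and C6 bears a hydrogen. Two rival additions start from this pair of molecules. Each joins C7 and O5 to the two alkyne carbons, and they differ in which carbon goes to which end.

One path, drawn as `c1ccc([N+:4](=[CH2:7])[O-:5])cc1.Br[C:8]#[CH:6]>>Br[C:8]1=[CH:6][CH2:7][N:4](c2ccccc2)[O:5]1`, forms C7-C6 and O5-C8 and gives `Br[C:8]1=[CH:6][CH2:7][N:4](c2ccccc2)[O:5]1`. The bromine-bearing carbon C8 ends up bonded to O5, and this path goes by the name substituted carbon at oxygen. The other path, drawn as `c1ccc([N+:4](=[CH2:7])[O-:5])cc1.Br[C:8]#[CH:6]>>Br[C:8]1=[CH:6][O:5][N:4](c2ccccc2)[CH2:7]1`, forms C7-C8 and O5-C6 and gives `Br[C:8]1=[CH:6][O:5][N:4](c2ccccc2)[CH2:7]1`. Here C8 ends up bonded to C7, and the name is substituted carbon at carbon. In both, C7-N4 drops to a single bond. Both products have a five-membered ring with a double bond between C6 and C8, and in each N4 keeps the phenyl group and stays bonded to O5 and C7. At each transition state the reacting atoms form a ring of five atoms: C7, N4, O5 and the two alkyne carbons.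

From these structures alone the forecaster reasoned that O5 would be the more nucleophilic end of the dipole and C7 the more electrophilic one. The forecaster thought that bromine would put the larger occupied-orbital coefficient on C6 and leave C8 the carbon readier to accept an oxygen. It reasoned that C7 should pair with C6 and O5 with C8. The forecaster argued that bromine and the ring oxygen on one alkene carbon would stabilise the product of that pairing, and that some of this stabilisation should already be felt at the transition state. The rival pairing was expected to give no comparable stabilisation. The forecaster judged that the bare methylene at C7 would leave electronics to decide between the paths. The forecaster expected that the substituted carbon at oxygen path would have the lower barrier.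

Unless something else is named, barriers are counted from the separated molecules and given in electronic energy, in the gas phase, at ωB97M-V/def2-TZVP//B3LYP-D3(BJ)/def2-SVP. On the barriers themselves, the blind forecast that the substituted carbon at oxygen path would have the lower barrier does not hold: the barrier in electronic energy above the separated molecules at ωB97M-V/def2-TZVP//B3LYP-D3(BJ)/def2-SVP in the gas phase on the substituted carbon at carbon path, 9.7 kcal/mol, and that on the substituted carbon at oxygen path, 9.2 kcal/mol, are about the same. Put as a single gap, the barrier in electronic energy above the separated molecules at ωB97M-V/def2-TZVP//B3LYP-D3(BJ)/def2-SVP in the gas phase of the substituted carbon at oxygen path and that of the substituted carbon at carbon path lie 0.5 kcal/mol apart, which counts as about the same. For the two paths as rivals, the substituted carbon at oxygen path and the substituted carbon at carbon path lie too close to name a winner.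

Turning from the barriers to the products, the reaction energy in electronic energy between the separate, relaxed molecules of the two sides at ωB97M-V/def2-TZVP//B3LYP-D3(BJ)/def2-SVP in the gas phase on the substituted carbon at carbon path, -57.2 kcal/mol, and that on the substituted carbon at oxygen path, -58.0 kcal/mol, are about the same.

For the description of the transition states, the charges are IAO charges and the bond orders are of Wiberg's kind, in the IAO basis, at B3LYP-D3(BJ)/def2-SVP. In the calculation, the transition state is early in both paths. Across the shared atoms and the forming bonds, the two paths are about the same in the mean share of their change in bond order that the two forming bonds have made, the charge on C7, the charge on O5 and the synchronicity, all at the transition state.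

The alkyne carbons change partners between the paths. With C6 bonding to C7 and C8 bonding to O5, the calculation places -0.26 e on C6 at the transition state of the substituted carbon at oxygen path and -0.13 e on C8. With C8 bonding to C7 and C6 bonding to O5, it places -0.21 e on C8 at the transition state of the substituted carbon at carbon path and -0.16 e on C6.

Beside all this stands a second pair of barriers, and the barrier in electronic energy above the separated molecules at B3LYP-D3(BJ)/def2-SVP in the gas phase on the substituted carbon at carbon path, 4.7 kcal/mol, and that on the substituted carbon at oxygen path, 4.7 kcal/mol, are about the same.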